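What happens to the atoms in `C=[C:1](C)[CH:3](C)[OH:7].[H]/[N:8]=[CH:9]\N>>C[CH:3]=[O:7].C=[C:1](C)[CH:9](N)[NH2:8]`, and what barrier does the calculation give for it?

Two bonds have to be made, C1-C9 and H7-N8, and two have to be broken, C3-C1 and O7-H7, while C3-O7 rises to a double bond and C9-N8 drops to a single bond. Steps of two public data sets, computed anew, with the same pattern of forming, breaking and order-changing bonds between the same elements make up its class.

Start with the alcohol, `C=[C:1](C)[CH:3](C)[OH:7]`, a molecule of five carbons. C3 carries the oxygen O7, with H7 on it, plus a methyl group and one hydrogen of its own. C3 is also joined to C1, an alkene carbon that bears a methyl group and, through its double bond, a methylene end. The partner, `[H]/[N:8]=[CH:9]\N`, is formamidine. Its single carbon, C9, carries a hydrogen and an amino group and is double-bonded to N8, and N8 bears one hydrogen.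

Two things change hands between these molecules. C1, with its methyl group and methylene end, passes from C3 to C9, and H7 passes from O7 to N8. The double bond at C1 is drawn on both sides of the arrow. At the saddle point the reacting atoms C1, C3, O7, H7, N8 and C9 form a ring of six atoms.

One product is acetaldehyde, `C[CH:3]=[O:7]`, in which C3 bears its methyl group, its hydrogen and a double bond to O7. The other is `C=[C:1](C)[CH:9](N)[NH2:8]`, in which C9 bears C1, a hydrogen, the amino group and N8, and N8 now has two hydrogens, the former H7 among them.

Both barriers are electronic energies in the gas phase, counted from the separated molecules, on geometries from B3LYP-D3(BJ)/def2-SVP. -7.9 kcal/mol: by so much this step's barrier moves from B3LYP/def2-SVP, 51.7 kcal/mol, to B3LYP-D3(BJ)/def2-SVP, 43.8 kcal/mol. In its class, 130 steps computed alike, the same change comes to -6.7 kcal/mol in the median and to between -8.1 kcal/mol and -5.5 kcal/mol in eight of ten: this step lies inside that span. What to allow for on a next step of this class computed alike: 1.4 kcal/mol around the barrier at B3LYP/def2-SVP with the class's median added, as in eight of ten or more of these steps. For this step too the sum came within the allowance: 45.0 kcal/mol, 1.2 kcal/mol from its barrier at B3LYP-D3(BJ)/def2-SVP; without the median added the miss is 7.9 kcal/mol; this step is itself among the 130 steps counted.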